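Which bonds have to be made and broken in `Br[C:2]#[N+:7][O-:3].CC(=O)[C:1]1=[CH:5]C(=O)C=CC1=O>>CC(=O)[C@@:1]12C(=O)C=CC(=O)[C@@H:5]1[O:3][N:7]=[C:2]2Br`, and what barrier does the calculation give for this step?

As drawn, from left to right, this step is a 1,3-dipolar cycloaddition of a nitrile oxide to an alkene.

Two bonds have to be made, C2-C1 and O3-C5, and neither drawn side shows a bond lost outright. C2-N7 drops from a triple to a double bond, and C1-C5 drops from a double to a single bond. O3-N7 is drawn as a single bond on both sides.

The nitrile oxide is a chain of three reacting atoms. C2 at one end carries a bromine atom and its triple bond to N7. N7 bears a formal positive charge and is joined to O3, which bears a formal negative charge. The alkene partner is an acetyl-substituted quinone, a six-membered ring with two ketone carbonyl groups and two carbon-carbon double bonds. Its reacting double bond is C1-C5. C1 carries the acetyl group and is joined to one ring carbonyl carbon, while C5 carries a hydrogen atom and is joined to the other. The second ring double bond stands between the two carbonyl carbons, on the far side of the ring, and takes no part in the step.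

At the saddle point the reacting atoms form a ring of five atoms, and a carbonyl group conjugated with the reacting C1-C5 double bond is turned s-cis to that bond.

The product has a new five-membered ring of three carbons, one nitrogen and one oxygen, fused to the six-membered ring and free of formal charges. C1 now bears four carbon substituents, the acetyl group among them, C5 bears O3 and keeps its hydrogen, and C2 keeps its bromine.

Geometries from B3LYP-D3(BJ)/def2-SVP; on them electronic energies in the gas phase, barriers from the complex of the two partners. Counted from the separated molecules this step's barrier at B3LYP-D3(BJ)/def2-SVP is 1.1 kcal/mol: the two first bind to a complex 8.6 kcal/mol below them, and it is from that complex that the climb to the saddle point starts; so the barriers here count from it. Keep basis-set superposition in mind: with a double-zeta basis, partners that sit close use each other's basis functions, so the complex and the saddle point both come out a few kcal/mol too low relative to the separated molecules. This step's barrier reads 9.7 kcal/mol at B3LYP-D3(BJ)/def2-SVP and 10.1 kcal/mol at B3LYP-D3(BJ)/def2-TZVP, a move by +0.4 kcal/mol. Of its class 1,474 steps are computed alike: for them that move has a median of +0.7 kcal/mol, and eight of ten lie between +0.1 kcal/mol and +1.2 kcal/mol: this step lies inside that span. For a next step of this class computed alike: add the class's median to the barrier at B3LYP-D3(BJ)/def2-SVP and allow for 0.6 kcal/mol: in eight of ten or more of these steps the sum lay that near the barrier at B3LYP-D3(BJ)/def2-TZVP. For this step too the sum came within the allowance: 10.4 kcal/mol, 0.3 kcal/mol from its barrier at B3LYP-D3(BJ)/def2-TZVP; taken as it is, the barrier at B3LYP-D3(BJ)/def2-SVP misses that at B3LYP-D3(BJ)/def2-TZVP by 0.4 kcal/mol; this step is itself among the 1,474 steps counted.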